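In the reaction `CC(C)(Cl)[C:3]#[CH:6].C[S:2][OH:9]>>CC(C)(Cl)/[CH:3]=[CH:6]/[S@:2](C)=[O:9]`, the alkyne carbon C3 carries a carbon that bears a chlorine atom and two methyl groups, while C6 is the terminal carbon with its own hydrogen. On the other partner, S2 carries a methyl group and O9, and O9 carries H9. Set side by side, the two drawings show that C3-H9 forms, C6-S2 forms and O9-H9 breaks, while C3-C6 is drawn as a triple bond on the left and a double bond on the right, and S2-O9 goes from a single to a double bond. H9 thus ends on C3, and S2 ends on the terminal carbon C6. The step drawn here, read from left to right, is a syn addition of a sulfenic acid to an alkyne over five centres, giving the vinyl sulfoxide.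

The saddle point of this step and the minima on both sides were optimised at B3LYP-D3(BJ)/def2-SVP, and every other level here is a single point on those structures. How high is the barrier at each level, what is the reaction energy, and how far do the numbers differ from one level to the next? The level is B3LYP-D3(BJ)/def2-SVP in the gas phase, the energies are given in electronic energy and a barrier is counted from the separated molecules, unless something else is named. For the saddle point, the calculation gives a barrier that comes to 6.8 kcal/mol in electronic energy above the separated molecules at B3LYP-D3(BJ)/def2-SVP in the gas phase. The two ends of the step are separated by a reaction energy that comes to -28.5 kcal/mol in electronic energy between the separate, relaxed molecules of the two sides at B3LYP-D3(BJ)/def2-SVP in the gas phase.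

The levels M06-2X/6-31G(d), M06-2X/6-311+G(d,p) and M06-2X/def2-TZVP come next, one basis set after another. The opening member of this series assigns the step a barrier that comes to 11.9 kcal/mol in electronic energy above the separated molecules at M06-2X/6-31G(d)//B3LYP-D3(BJ)/def2-SVP in the gas phase. For the two ends it yields a reaction energy that comes to -28.4 kcal/mol in electronic energy between the separate, relaxed molecules of the two sides at M06-2X/6-31G(d)//B3LYP-D3(BJ)/def2-SVP in the gas phase. Set beside the starting value, from B3LYP-D3(BJ)/def2-SVP to M06-2X/6-31G(d)//B3LYP-D3(BJ)/def2-SVP the barrier, counted from the separated molecules, rises by 5.1 kcal/mol; both barriers are in electronic energy in the gas phase.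

The second basis set of the series brings a barrier that comes to 14.6 kcal/mol in electronic energy above the separated molecules at M06-2X/6-311+G(d,p)//B3LYP-D3(BJ)/def2-SVP in the gas phase. Its companion for the two ends is a reaction energy that comes to -22.7 kcal/mol in electronic energy between the separate, relaxed molecules of the two sides at M06-2X/6-311+G(d,p)//B3LYP-D3(BJ)/def2-SVP in the gas phase. Here from B3LYP-D3(BJ)/def2-SVP to M06-2X/6-311+G(d,p)//B3LYP-D3(BJ)/def2-SVP the barrier, counted from the separated molecules, rises by 7.8 kcal/mol; both barriers are in electronic energy in the gas phase.

The third basis set assigns the same structures a barrier that comes to 12.7 kcal/mol in electronic energy above the separated molecules at M06-2X/def2-TZVP//B3LYP-D3(BJ)/def2-SVP in the gas phase. The two ends then stand at a reaction energy that comes to -30.9 kcal/mol in electronic energy between the separate, relaxed molecules of the two sides at M06-2X/def2-TZVP//B3LYP-D3(BJ)/def2-SVP in the gas phase. In this case, from B3LYP-D3(BJ)/def2-SVP to M06-2X/def2-TZVP//B3LYP-D3(BJ)/def2-SVP the barrier, counted from the separated molecules, rises by 5.9 kcal/mol; both barriers are in electronic energy in the gas phase.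

Two levels remain, again taken one basis set after the other. One of them yields a barrier that comes to 11.3 kcal/mol in electronic energy above the separated molecules at ωB97X-D/def2-SVP//B3LYP-D3(BJ)/def2-SVP in the gas phase. Between the two ends it finds a reaction energy that comes to -27.7 kcal/mol in electronic energy between the separate, relaxed molecules of the two sides at ωB97X-D/def2-SVP//B3LYP-D3(BJ)/def2-SVP in the gas phase. For this pair of levels, from B3LYP-D3(BJ)/def2-SVP to ωB97X-D/def2-SVP//B3LYP-D3(BJ)/def2-SVP the barrier, counted from the separated molecules, rises by 4.5 kcal/mol; both barriers are in electronic energy in the gas phase.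

The other assigns the saddle point a barrier that comes to 12.1 kcal/mol in electronic energy above the separated molecules at ωB97X-D/def2-TZVP//B3LYP-D3(BJ)/def2-SVP in the gas phase. Its value for the two ends is a reaction energy that comes to -35.2 kcal/mol in electronic energy between the separate, relaxed molecules of the two sides at ωB97X-D/def2-TZVP//B3LYP-D3(BJ)/def2-SVP in the gas phase. Finally, from B3LYP-D3(BJ)/def2-SVP to ωB97X-D/def2-TZVP//B3LYP-D3(BJ)/def2-SVP the barrier, counted from the separated molecules, rises by 5.3 kcal/mol; both barriers are in electronic energy in the gas phase.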